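`CC(=O)/[CH:8]=[N+:9](/C)[O-:2].CC[C:3]#[C:4]C`

Study notes, starting from the drawing. C8 carries an acetyl group and one hydrogen, and it is double-bonded to N9. N9 also carries a methyl group and O2, with a formal plus on N9 and a formal minus on O2. In the other partner, C3 and C4 are the two carbons of the triple bond: C3 carries an ethyl group, C4 a methyl group. Written out with the labels, the step is `CC(=O)/[CH:8]=[N+:9](/C)[O-:2].CC[C:3]#[C:4]C>>CC[C:3]1=[C:4](C)[C@@H:8](C(C)=O)[N:9](C)[O:2]1`.

As drawn, from left to right, this step is a 1,3-dipolar cycloaddition of a nitrone to an alkyne.

The product as drawn has a five-membered ring. Going round it: O2, C3, C4, C8, N9, and back to O2. Two bonds form, C8-C4 and O2-C3. C8-N9 drops to a single bond. C4-C3 is triple in the open chain and double in the ring. The formal charges on N9 and O2 are gone on the right-hand side. The acetyl group stays on C8, the methyl group stays on N9, and the ethyl group stays on C3.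

Conventions for everything below. Unless something else is named, an energy here is an electronic energy at B3LYP-D3(BJ)/def2-SVP in the gas phase and a barrier is counted from the complex of the two partners. The charges are IAO charges and the bond orders are of Wiberg's kind, in the IAO basis.

The atom pairs to watch are C8 with C4 and O2 with C3. 1% into the stretch of the path in which the bonds change, the electronic energy at B3LYP-D3(BJ)/def2-SVP in the gas phase stands at 7.9 kcal/mol above the complex of the two partners; C8-C4 is 2.73 Å long (bond order 0.04), O2-C3 is 2.49 Å long (0.06).

Where does the transition state lie? The transition state comes at 43% of the stretch of the path in which the bonds change. The reacting atoms form a ring of five atoms there, and the carbonyl group on C8 is s-trans.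

How high is this saddle point? The optimised structure carries a barrier that comes to 17.1 kcal/mol in electronic energy above the complex of the two partners at B3LYP-D3(BJ)/def2-SVP in the gas phase. Beside it stands a barrier that comes to 18.8 kcal/mol in electronic energy above the complex of the two partners at ωB97M-V/def2-TZVP//B3LYP-D3(BJ)/def2-SVP in the gas phase.

How far have the bond changes come at that saddle point? Judged by how far the bond changes have come at the transition state, 32% on average (under 40% early, over 60% late), the transition state is early; the per cent of the stretch says where it lies on the way, which is another measure.

Which of the two new bonds has come further there? At the transition state, C8-C4 and O2-C3 are about equally far along.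

And along the path, do C8-C4 and O2-C3 change together or one after the other? Along the path C8-C4 and O2-C3 change together.

Where does each of the two reach the midpoint of its change? C8-C4 is half changed at 55% of the stretch of the path in which the bonds change, and O2-C3 is half changed at 58% of that stretch.

Along the path the bonds change in one stage.

Back to the same atom pairs, C8 with C4 and O2 with C3. 99% into the stretch of the path in which the bonds change, the electronic energy at B3LYP-D3(BJ)/def2-SVP in the gas phase stands at 23.9 kcal/mol below the complex of the two partners; C8-C4 is 1.58 Å long (bond order 0.92), O2-C3 is 1.46 Å long (0.95).

The point at 99% of that stretch is not the path's end: its energy stands 12.3 kcal/mol above the minimum at the product end of the path. The calculation gives a reaction energy that comes to -36.2 kcal/mol in electronic energy between the minima at the two ends of the path at B3LYP-D3(BJ)/def2-SVP in the gas phase.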